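Vinyl member: `C=C/[CH:2]=[N+:8](/C)[O-:7].FC[C:3]#[CH:6]>>C=C[C@@H:2]1[N:8](C)[O:7][CH:6]=[C:3]1CF`. Ethyl member: `CC/[CH:2]=[N+:8](/C)[O-:7].FC[C:3]#[CH:6]>>CC[C@@H:2]1[N:8](C)[O:7][CH:6]=[C:3]1CF`.

As drawn, from left to right, either reaction is a 1,3-dipolar cycloaddition of a nitrone to an alkyne.

One swap, that's all: the substituent on C2 of the nitrone is a vinyl group in the vinyl member and an ethyl group in the ethyl member. That substituent sits directly on a reacting atom, one that gains a bond. Everything else in the drawings is shared. The nitrone first: C2 carries one hydrogen and is double-bonded to N8; N8 has the positive formal charge, a methyl group and O7, which has the negative formal charge. The partner in both members is the same terminal alkyne: C6 carries a hydrogen and is triple-bonded to C3, and C3 carries a fluoromethyl group. Two bonds form in each member, C2-C3 and O7-C6. C2-N8 drops to a single bond. C3-C6 is drawn triple in the alkyne and double in the product. Each product is a five-membered ring running C2, N8, O7, C6, C3, with nitrogen and oxygen adjacent and both formal charges gone. N8 keeps its methyl group, C3 its fluoromethyl group, and C2 has the vinyl or ethyl group, drawn as a stereocentre. In the vinyl member's product the vinyl double bond is drawn intact.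

Both members' barriers are counted from the separated molecules; which barrier is the lower is said only for gaps over 1.0 kcal/mol; the numbers compared are electronic energies in the gas phase; the energies at both levels rest on the geometries optimised at B3LYP-D3(BJ)/def2-SVP.

The vinyl member comes to a barrier of 14.6 kcal/mol at B3LYP/def2-SVP, the ethyl member to one of 12.4 kcal/mol; the gap is 2.2 kcal/mol, and the lower barrier is the ethyl member's.

At B3LYP-D3(BJ)/def2-SVP, the vinyl member has a barrier of 6.9 kcal/mol and the ethyl member one of 5.4 kcal/mol: the ethyl member has the lower one, by 1.5 kcal/mol.

Set against B3LYP/def2-SVP, B3LYP-D3(BJ)/def2-SVP moves the vinyl member's barrier by -7.7 kcal/mol and the ethyl member's by -7.0 kcal/mol; with its sign, as the ethyl member's barrier less the vinyl member's, the gap reads -2.2 kcal/mol and then -1.5 kcal/mol: a move of 0.7 kcal/mol.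

With 266 pairs of 274 reactions of this class counted, barriers move by 7.4 kcal/mol in the median, gaps by 0.6 kcal/mol, each taken without its sign; in eight of ten pairs the gap moves by 1.1 kcal/mol at most; counted over the 181 pairs whose gap is called at B3LYP/def2-SVP: the same order at B3LYP-D3(BJ)/def2-SVP in 157, the other order in 2, too close to call in 22; this pair is one of those counted.

Should a further pair of this class come up, the gap at B3LYP/def2-SVP carries over to B3LYP-D3(BJ)/def2-SVP as it is, within 1.1 kcal/mol in eight cases of ten; a barrier by itself moves by 7.4 kcal/mol in the median, at least twice as far as a gap (0.6 kcal/mol); these numbers are on the change of level alone, not on how true either level is.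

This pair's own move of the gap, 0.7 kcal/mol, lies within the 1.1 kcal/mol of eight in ten; the pair's order holds: the ethyl member has the lower barrier at B3LYP/def2-SVP and at B3LYP-D3(BJ)/def2-SVP.

How often such an estimate holds was counted on some computed cases of the class; for further cases it may hold less often.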